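`C[C:7](C)=[N:3][CH2:5][NH:8]C`

Two methyl groups sit on C7, and one methyl group and one hydrogen sit on N8, in the step `C[C:7](C)=[N:3][CH2:5][NH:8]C>>C[C:7](C)([N:3]=[CH2:5])[NH:8]C`. A carbon-nitrogen bond forms, a carbon-nitrogen bond breaks, a carbon-nitrogen single bond becomes a double bond and a carbon-nitrogen double bond becomes a single bond: this step and the other members of its class, steps that start from one molecule, taken from a public data set and computed anew, share this pattern of bonds. The class takes in which changing bonds share an atom and leaves out all else in a structure; in size the members go up to 10 non-hydrogen atoms. The reactant is an open-chain imine whose reacting atoms run in the sequence C7, N3, C5, N8. C7 is the imine carbon, doubly bonded to N3 and free of hydrogen. N3 is bonded to C7 and C5 alone. C5 is a methylene carbon with two hydrogens, and it links N3 to N8, the nitrogen of a secondary amine. Every atom is formally neutral as drawn. The product is an isomer of the reactant, and the methylamino group is what changes its carbon partner: C5 bears it in the reactant and C7 in the product. C7 and C5 stand one atom apart, with N3 between them. N8-C7 forms and C5-N8 breaks. C7-N3 drops to a single bond, and C5-N3 rises to a double bond. New in the product is a saturated C7 bearing two methyl groups, N8 and N3, and N3 now carries C5 as a methylene end through the double bond. Both barriers count from the minimum at the reactant end of the path, at B3LYP-D3(BJ)/def2-SVP in the gas phase, with geometries and harmonic frequencies of that level; in this class one molecule passes through the saddle point. Zero-point energy is what a molecule's vibrations keep at absolute zero; a barrier takes in its change from starting point to saddle point. This step's barrier: 59.1 kcal/mol in electronic energy, 57.8 kcal/mol with zero-point energy; the correction is -1.3 kcal/mol. -1.6 kcal/mol is the median correction over 99 of the class's steps, and -2.5 kcal/mol to -0.8 kcal/mol holds four in five of them; the step told here lies inside that range. Taking 1.6 kcal/mol off the electronic barrier of each of these steps gave the one with zero-point energy to within 0.9 kcal/mol in at least four cases in five: the margin to keep. Checked on this step itself: 57.5 kcal/mol from the rule, 57.8 kcal/mol from the calculation, a distance of 0.3 kcal/mol, inside the margin.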